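`COC(=O)C[N+:9](=[CH2:3])[O-:6].O=C1OC[CH:2]=[CH:1]1>>COC(=O)C[N:9]1[CH2:3][C@H:1]2C(=O)OC[C@H:2]2[O:6]1`

`CC[N+:9](=[CH2:3])[O-:6].O=C1OC[CH:2]=[CH:1]1>>CC[N:9]1[CH2:3][C@@H:1]2C(=O)OC[C@@H:2]2[O:6]1`

One class holds both reactions shown: taken from left to right as drawn, either one is a 1,3-dipolar cycloaddition of a nitrone to an alkene.

One group separates the two reactions: N9 carries a (methoxycarbonyl)methyl group in the (methoxycarbonyl)methyl member and an ethyl group in the ethyl member. On the left-hand side of each reaction stand two molecules. One is a nitrone, in which N9 bears a positive charge, is double-bonded to the methylene carbon C3 and is single-bonded to O6, which bears a negative charge. The other is a five-membered unsaturated lactone with the double bond C1-C2, and C1 is the alkene carbon bonded to the carbonyl carbon. On the right-hand side stands one molecule with two fused five-membered rings: the lactone ring and a new ring of N9, C3, C1, C2 and O6, with neither charge left. Two bonds are new, C3-C1 and O6-C2. C3-N9 drops to a single bond, and C1-C2 drops to a single bond. The changed group sits directly on N9, an atom whose bonds change: on the charged nitrogen on the left, and on the ring nitrogen, outside the new ring, on the right. The group's carbon on N9 is a methylene in both members; the atom beyond it is a methyl carbon in the ethyl member and the ester carbonyl carbon in the (methoxycarbonyl)methyl member.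

For both members the reaction energy is taken between the separate, relaxed molecules of the two sides, right-hand side less left-hand side; the four numbers rest on the structures optimised at B3LYP-D3(BJ)/def2-SVP, on which the harmonic frequencies are computed at the same level; which member has the lower, that is the more negative, reaction energy is said only for differences above 1.0 kcal/mol; neither the level nor the medium changes: each number is a reaction energy at B3LYP-D3(BJ)/def2-SVP in the gas phase; in the free energies the temperature is 298.15 K and each molecule is an ideal gas at 1 atm; two molecules end as one in both reactions: translation and rotation are given up for vibration, a loss of entropy that the free energy counts and the electronic energy does not.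

In electronic energy the (methoxycarbonyl)methyl member shows a reaction energy of -33.7 kcal/mol, the ethyl member one of -31.4 kcal/mol; the two differ by 2.3 kcal/mol, with the (methoxycarbonyl)methyl member the lower.

The (methoxycarbonyl)methyl member has a reaction energy of -16.4 kcal/mol in free energy, the ethyl member one of -14.3 kcal/mol: a difference of 2.1 kcal/mol, and the (methoxycarbonyl)methyl member lies lower.

On paper, the ethyl member's reaction forwards and the (methoxycarbonyl)methyl member's backwards add up to an exchange, whose energy is the ethyl member's reaction energy less the (methoxycarbonyl)methyl member's.

As the kind of energy changes, the (methoxycarbonyl)methyl member's reaction energy shifts by +17.3 kcal/mol, the ethyl member's by +17.1 kcal/mol: the difference goes from +2.3 kcal/mol to +2.1 kcal/mol, a change of 0.2 kcal/mol.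

For this class the count runs over 286 pairs, which draw on 353 reactions: 0.5 kcal/mol is the median size of a difference's change, 17.5 kcal/mol that of a reaction energy's shift; in eight pairs out of ten the change is 1.0 kcal/mol or less; a lower member is named in electronic energy in 195 pairs; in free energy that member stays lower in 174, gives way in none, and the call is too close in 21; that count includes this pair.

For one more pair from the class, no correction is applied: the difference in electronic energy is taken over in free energy, and eight times out of ten that misses by 1.0 kcal/mol or less; of the 195 ranked pairs the ranking survives in 174; the 0.5 kcal/mol of a difference compares with 17.5 kcal/mol for a reaction energy on its own: at least double; the 1.0 kcal/mol reflects how the differences scatter, not how accurate the harmonic treatment is.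

This pair: a change of 0.2 kcal/mol in the difference, within the 1.0 kcal/mol that covers eight pairs in ten; and the (methoxycarbonyl)methyl member keeps the lower reaction energy from electronic energy to free energy.

How often such an estimate holds was counted on some computed cases of the class; for further cases it may hold less often.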